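`Fc1ccccc1[C:1]#[N+:5][S-:7].c1coc([C:6]#[CH:4])n1`

I start with the drawings. Both reactions use the same alkyne, `[CH:4]#[C:6]c1ncco1`. Its C6 carries the oxazole ring and its C4 carries only hydrogen. The other partner is a nitrile sulfide, with the chain C1, N5, S7. In one member C1 carries a 2-fluorophenyl group, as in `Fc1ccccc1[C:1]#[N+:5][S-:7]`. In the other it carries a (methoxycarbonyl)methyl group, as in `COC(=O)C[C:1]#[N+:5][S-:7]`. That is the one change. It sits directly on C1, an atom that gains a bond. C1-C6 forms and S7-C4 forms. The product has a five-membered ring.

What should the group do? The forecaster reasoned that the methylene spacer would shield the dipole from the ester. It reasoned that this dipole would be high in energy and eager to bend. An aryl ring on C1 should conjugate with the linear dipole and lower its starting energy. The forecaster expected part of that stabilization to be lost as the dipole bends. The forecaster expected the (methoxycarbonyl)methyl member to have the lower barrier, and it guessed a size for the gap.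

Barriers are counted from the separated molecules; unless something else is named they are given in electronic energy, in the gas phase, at ωB97M-V/def2-TZVP//B3LYP-D3(BJ)/def2-SVP. The blind forecast that the (methoxycarbonyl)methyl member would have the lower barrier holds: the barrier in electronic energy above the separated molecules at ωB97M-V/def2-TZVP//B3LYP-D3(BJ)/def2-SVP in the gas phase for the (methoxycarbonyl)methyl member, 5.4 kcal/mol, is lower than that for the 2-fluorophenyl member, 6.8 kcal/mol. On the size of the gap, the blind forecast of 1.5 kcal/mol for the gap by which the (methoxycarbonyl)methyl member would lie below the other, both barriers taken in electronic energy above the separated molecules at ωB97M-V/def2-TZVP//B3LYP-D3(BJ)/def2-SVP in the gas phase, came out 0.1 kcal/mol too large, which counts as a hit.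

With the ring swapped for the chain on C1, the barrier in electronic energy above the separated molecules at ωB97M-V/def2-TZVP//B3LYP-D3(BJ)/def2-SVP in the gas phase of the (methoxycarbonyl)methyl member lies 1.4 kcal/mol below that of the 2-fluorophenyl member. Beside it I set a second pair of barriers: the barrier in electronic energy above the separated molecules at B3LYP-D3(BJ)/def2-SVP in the gas phase for the (methoxycarbonyl)methyl member, 0.6 kcal/mol, is lower than that for the 2-fluorophenyl member, 4.2 kcal/mol.

Now the transition states. I take the bonds one at a time. The group sits on C1. The bond to ask about is C1-C6. By bond order is meant the Wiberg bond order in the IAO basis, at B3LYP-D3(BJ)/def2-SVP. The optimised structures have 2.40 Å for C1-C6 and 2.50 Å for S7-C4 at the transition state of the 2-fluorophenyl member, against 2.40 Å for C1-C6 and 2.60 Å for S7-C4 at the transition state of the (methoxycarbonyl)methyl member. Side by side, the two members are about the same in the C1-C6 distance, the share of its change in bond order that C1-C6 has made and the share of its change in bond order that S7-C4 has made, all at the transition state. As for the place on the path, the transition state is early in both members.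

Then S7-C4, the other new bond. S7-C4 at the transition state of the (methoxycarbonyl)methyl member, 2.60 Å, is longer than that bond at the transition state of the 2-fluorophenyl member, 2.50 Å.

Where does the step end? The reaction energy in electronic energy between the separate, relaxed molecules of the two sides at ωB97M-V/def2-TZVP//B3LYP-D3(BJ)/def2-SVP in the gas phase for the (methoxycarbonyl)methyl member, -96.4 kcal/mol, is lower than that for the 2-fluorophenyl member, -90.8 kcal/mol.

Does the S7-C4 distance go along with the barrier here?

In this pair the lower barrier in electronic energy above the separated molecules at ωB97M-V/def2-TZVP//B3LYP-D3(BJ)/def2-SVP in the gas phase goes with the longer S7-C4 distance at the transition state.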